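`Br[c:3]1[cH:1][cH:2]o[cH:8]1.COC(=O)[C:7](Cl)=[CH2:5]`

Look at the ring of atoms in which the bonds change: C2, C1, C3 and C8 of the furan, C5 and C7 of the alkene. At the saddle point these reacting atoms form a ring of six, and the calculation finds it in the exo arrangement, with the ester carbonyl group s-cis to the C7-C5 double bond.

Who are the two molecules? One is `Br[c:3]1[cH:1][cH:2]o[cH:8]1`, a five-membered ring with one oxygen, with bromine on C3. The other is `COC(=O)[C:7](Cl)=[CH2:5]`, where C7 carries both the chlorine and the methyl ester group, and C5 is a plain methylene end. What must happen to reach `COC(=O)[C@@:7]1(Cl)[C@H:2]2O[C@H:8]([C:3](Br)=[CH:1]2)[CH2:5]1`? Two new bonds: C2-C7 forms, and C8-C5 forms. C2 and C8 are the two carbons next to the ring oxygen, so the oxygen ends up as a bridge between them. Inside the old furan, C2-C1 drops to a single bond, and C3-C8 drops to a single bond, while C1-C3 rises to a double bond. In the alkene, C7-C5 drops to a single bond.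

Now you want an energy, and an energy always belongs to a level. Here is the convention: what follows is electronic energy at B3LYP-D3(BJ)/def2-SVP in the gas phase wherever nothing else is named, with each barrier counted from the separated molecules. The saddle point and the minima on both sides were optimised at that level, and every other level is a single point on those structures. On its own structures the calculation gives a barrier of 12.0 kcal/mol in electronic energy above the separated molecules at B3LYP-D3(BJ)/def2-SVP in the gas phase.

How high is the barrier elsewhere? How far does each level stand from the starting value? Take the levels by name. With the first of them you get a barrier of 21.8 kcal/mol in electronic energy above the separated molecules at B3LYP/6-31G(d)//B3LYP-D3(BJ)/def2-SVP in the gas phase. Next comes a barrier of 14.4 kcal/mol in electronic energy above the separated molecules at M06-2X/6-31G(d)//B3LYP-D3(BJ)/def2-SVP in the gas phase. The fourth value is a barrier of 17.5 kcal/mol in electronic energy above the separated molecules at M06-2X/def2-TZVP//B3LYP-D3(BJ)/def2-SVP in the gas phase.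

What of the reaction energy? For the geometry's own level the result is a reaction energy of -13.5 kcal/mol in electronic energy between the separate, relaxed molecules of the two sides at B3LYP-D3(BJ)/def2-SVP in the gas phase. In the same order as before, you then find a reaction energy of -5.8 kcal/mol in electronic energy between the separate, relaxed molecules of the two sides at B3LYP/6-31G(d)//B3LYP-D3(BJ)/def2-SVP in the gas phase. After that stands a reaction energy of -18.5 kcal/mol in electronic energy between the separate, relaxed molecules of the two sides at M06-2X/6-31G(d)//B3LYP-D3(BJ)/def2-SVP in the gas phase. The list closes with a reaction energy of -13.0 kcal/mol in electronic energy between the separate, relaxed molecules of the two sides at M06-2X/def2-TZVP//B3LYP-D3(BJ)/def2-SVP in the gas phase.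

Now the shifts of the barrier, same order again. In electronic energy in the gas phase, the change from B3LYP-D3(BJ)/def2-SVP to B3LYP/6-31G(d)//B3LYP-D3(BJ)/def2-SVP raises the barrier, counted from the separated molecules, by 9.8 kcal/mol. In electronic energy in the gas phase, the change from B3LYP-D3(BJ)/def2-SVP to M06-2X/6-31G(d)//B3LYP-D3(BJ)/def2-SVP raises the barrier, counted from the separated molecules, by 2.3 kcal/mol. In electronic energy in the gas phase, the change from B3LYP-D3(BJ)/def2-SVP to M06-2X/def2-TZVP//B3LYP-D3(BJ)/def2-SVP raises the barrier, counted from the separated molecules, by 5.5 kcal/mol.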